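What could the forecaster see, and what could it not? It could see one reaction and the bonds that change, and it could see no number of the calculation. The drawing is `O=[C:9]1[CH:5]=[C:3](F)[C@@H:6]1F>>O=[C:9]=[CH:5]/[C:3](F)=[CH:6]/F`. The step drawn here, read from left to right, is an electrocyclic ring opening of a cyclobutenone to a vinylketene.

What can be read off that drawing? The molecule on the left is a four-membered ring. Its ring carbons are C9, which bears the carbonyl oxygen, C5 with one hydrogen, C3 with a fluorine, and C6 with a fluorine and a hydrogen. One bond breaks and none forms. C9-C6 is the bond that breaks. C9-C5 rises to a double bond, C3-C6 rises to a double bond, and C5-C3 drops to a single bond.

How hard should that be? The forecaster reasoned that the small ring would drive the opening. It reasoned that a carbonyl carbon inclined to linearity would drive it as well. The fluorine on C6 was expected to rotate outward. The forecaster thought that this turn of a lone-pair donor should bring the barrier below that of the parent cyclobutenone. The fluorine on C3 was expected to matter little. The forecaster inferred a figure for the barrier from these features. And the geometry? The forecaster guessed a length for C9-C6 at the transition state. It judged that the help from the fluorine would leave the transition state central.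

Each of these claims now needs its own test, and the calculation supplies one at a time. Is there a genuine saddle point between the two molecules? The optimised structure carries a single imaginary frequency of 483i cm-1. In how many stages does the change happen? Along the path the bonds change in one stage.

How long is the breaking bond? The calculation has C9-C6 measuring 1.57 Å at the reactant end of the path, then C9-C6 measuring 2.10 Å at the transition state. The forecast of 2.10 Å for C9-C6 came out exactly right, which counts as a hit.

A length speaks for one bond only, and the whole ring needs a common measure: charges are IAO charges and bond orders are Wiberg bond orders in the IAO basis, at B3LYP-D3(BJ)/def2-SVP. Does charge shift at the two ends of the breaking bond? One end shows a charge of 0.36 e on C9 at the reactant end of the path and a charge of 0.39 e on C9 at the transition state. The other end shows a charge of 0.11 e on C6 at the reactant end of the path and a charge of 0.03 e on C6 at the transition state.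

How far has the breaking bond come at the saddle point? The structure there has a C9-C6 bond order of 0.40, and C9-C6 has made 57% of its change in bond order. What of the rest of the ring? The three remaining ring bonds show a C9-C5 bond order of 1.33, a C3-C6 bond order of 1.28 and a C5-C3 bond order of 1.36. As to the look of the saddle point, the blind forecast that the transition state would be central holds: the transition state is central.

That leaves the energies, and a height means nothing until its terms are fixed: unless something else is named, an energy here is an electronic energy at ωB97M-V/def2-TZVP on geometries from B3LYP-D3(BJ)/def2-SVP in the gas phase, and a barrier is counted from the reactant at its lowest located minimum. What separates the two ends of the step? Their balance stands at a 1.1 kcal/mol reaction energy in electronic energy between the separate, relaxed molecules of the two sides at ωB97M-V/def2-TZVP//B3LYP-D3(BJ)/def2-SVP in the gas phase. And how high is the climb between them? The calculation gives a barrier of 24.2 kcal/mol in electronic energy above the reactant at its lowest located minimum at ωB97M-V/def2-TZVP//B3LYP-D3(BJ)/def2-SVP in the gas phase. The blind forecast of 26.0 kcal/mol for the barrier in electronic energy above the reactant at its lowest located minimum at ωB97M-V/def2-TZVP//B3LYP-D3(BJ)/def2-SVP in the gas phase came out 1.8 kcal/mol too high, which counts as a hit.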